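Five reacting atoms form the ring at the saddle point of `CC[CH:2]=[N+:6]=[N-:9].CC[N:3]=[C:5](C)C>>CC[C@@H:2]1[N:6]=[N:9][N:3](CC)[C:5]1(C)C`: C2, N6, N9, N3 and C5.

Which bonds must change around that ring? C2 is the carbon of the diazo group and carries an ethyl group. N6 is the middle nitrogen, with the formal positive charge, and N9 is the end nitrogen, with the formal negative charge. In the other molecule, N3 carries an ethyl group and is double-bonded to C5, which carries two methyl groups. Two bonds form, C2-C5 and N9-N3. C2-N6 drops to a single bond, and C5-N3 drops to a single bond.

The step drawn here, read from left to right, is a 1,3-dipolar cycloaddition of a diazo compound to an imine.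

Where do the structures come from? The saddle point and the minima on both sides were optimised at B3LYP-D3(BJ)/def2-SVP in the gas phase, and that is the geometry's own level. Every other level here is a single point on those structures. Unless something else is named, an energy here is an electronic energy at B3LYP-D3(BJ)/def2-SVP in the gas phase and a barrier is counted from the separated molecules.

What does each of the other levels do to the barrier? A new basis set on the same functional comes first: going from B3LYP-D3(BJ)/def2-SVP to B3LYP-D3(BJ)/6-31G(d)//B3LYP-D3(BJ)/def2-SVP, in electronic energy in the gas phase, lowers the barrier, counted from the separated molecules, by 1.7 kcal/mol. A new functional on the same basis set is next: going from B3LYP-D3(BJ)/def2-SVP to PBE0-D3(BJ)/def2-SVP//B3LYP-D3(BJ)/def2-SVP, in electronic energy in the gas phase, moves the barrier, counted from the separated molecules, by 0.5 kcal/mol: the two values count as about the same. Two levels remain, and each has both a new functional and a new basis set. Going from B3LYP-D3(BJ)/def2-SVP to M06-2X/def2-TZVP//B3LYP-D3(BJ)/def2-SVP, in electronic energy in the gas phase, raises the barrier, counted from the separated molecules, by 5.2 kcal/mol. For the last level, going from B3LYP-D3(BJ)/def2-SVP to ωB97M-V/def2-TZVP//B3LYP-D3(BJ)/def2-SVP, in electronic energy in the gas phase, raises the barrier, counted from the separated molecules, by 3.4 kcal/mol.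

How high does the barrier stand at each level, taken in the same order? The series opens with a 16.8 kcal/mol barrier in electronic energy above the separated molecules at B3LYP-D3(BJ)/def2-SVP in the gas phase. The next value is a 15.1 kcal/mol barrier in electronic energy above the separated molecules at B3LYP-D3(BJ)/6-31G(d)//B3LYP-D3(BJ)/def2-SVP in the gas phase. Then comes a 16.3 kcal/mol barrier in electronic energy above the separated molecules at PBE0-D3(BJ)/def2-SVP//B3LYP-D3(BJ)/def2-SVP in the gas phase. After that stands a 22.0 kcal/mol barrier in electronic energy above the separated molecules at M06-2X/def2-TZVP//B3LYP-D3(BJ)/def2-SVP in the gas phase. The series closes with a 20.2 kcal/mol barrier in electronic energy above the separated molecules at ωB97M-V/def2-TZVP//B3LYP-D3(BJ)/def2-SVP in the gas phase.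

And the reaction energy, in the same order of levels? Here the series opens with a -28.0 kcal/mol reaction energy in electronic energy between the separate, relaxed molecules of the two sides at B3LYP-D3(BJ)/def2-SVP in the gas phase. Next stands a -28.7 kcal/mol reaction energy in electronic energy between the separate, relaxed molecules of the two sides at B3LYP-D3(BJ)/6-31G(d)//B3LYP-D3(BJ)/def2-SVP in the gas phase. Then comes a -36.4 kcal/mol reaction energy in electronic energy between the separate, relaxed molecules of the two sides at PBE0-D3(BJ)/def2-SVP//B3LYP-D3(BJ)/def2-SVP in the gas phase. After that the calculation has a -27.5 kcal/mol reaction energy in electronic energy between the separate, relaxed molecules of the two sides at M06-2X/def2-TZVP//B3LYP-D3(BJ)/def2-SVP in the gas phase. The series closes with a -30.9 kcal/mol reaction energy in electronic energy between the separate, relaxed molecules of the two sides at ωB97M-V/def2-TZVP//B3LYP-D3(BJ)/def2-SVP in the gas phase.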